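The forecaster thought of a linear dipole on seeing this step: `C[C:5]#[N+:6][CH2-:8].C[C:3]#[C:7]c1cccnc1>>C[C:5]1=[N:6][CH2:8][C:3](C)=[C:7]1c1cccnc1`. The step drawn here, read from left to right, is a 1,3-dipolar cycloaddition of a nitrile ylide to an alkyne. Partner A is `[CH2-:8][N+:6]#[C:5]C`, which bears C5, N6 and C8, and partner B is `C[C:3]#[C:7]c1cccnc1`, which bears C3 and C7.

Reading the drawing, partner A carries a methyl group on C5, a formal positive charge on N6 and a formal negative charge on C8, its methylene end. In partner B, C3 carries a methyl group and C7 carries the pyridine ring. Two new bonds form: C5-C7 and C8-C3. The product as drawn holds a five-membered ring with one nitrogen in it.

The forecaster pictured C8 as the strongly nucleophilic end of the dipole and C5 as its electrophilic end, probably mistakenly, since the nucleophilic end of a simple nitrile ylide is usually the nitrile carbon, here C5. It judged the dipole to be among the most reactive of its kind. The forecaster thought the alkyne would bring no special activation of its own. It assumed that the pyridine ring would be a conjugating and mildly electron-accepting group. From its picture of the dipole, the forecaster reasoned that C8 should reach for the alkyne carbon whose neighbour could take the growing negative charge. It argued that attack at C3 would put that charge on C7 for the pyridine ring to spread. The forecaster expected C8-C3 to be the shorter of the two forming bonds at the transition state and C5-C7 the longer. It pictured the dipole still close to straight and the alkyne only slightly bent at that point. The forecaster inferred an early transition state from these shapes. It reasoned that the barrier would hold an electronic climb plus the free-energy cost of bringing two molecules together. The forecaster concluded with a single free-energy figure for that climb.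

From here on the calculation speaks, and the level is ωB97M-V/def2-TZVP//B3LYP-D3(BJ)/def2-SVP in the gas phase and the energies are given in free energy (harmonic, 1 atm), unless something else is named; a barrier is counted from the separated molecules. Over the whole step, the calculation arrives at a -74.4 kcal/mol reaction energy in free energy (harmonic, 1 atm) between the separate, relaxed molecules of the two sides at ωB97M-V/def2-TZVP//B3LYP-D3(BJ)/def2-SVP in the gas phase.

How high is the climb on the way there? It can be split in three: the price of bending partner A, the price of bending partner B and the interaction between the two once they are bent. The 11.5 kcal/mol of electronic energy to distort partner A, the 7.3 kcal/mol of electronic energy to distort partner B and the electronic interaction energy of -12.7 kcal/mol between them add up to the barrier of 6.1 kcal/mol in electronic energy above the separated molecules at B3LYP-D3(BJ)/def2-SVP in the gas phase. Looked at partner by partner, the electronic distortion energy of partner A at B3LYP-D3(BJ)/def2-SVP in the gas phase, 11.5 kcal/mol, is larger than that of partner B, 7.3 kcal/mol.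

The free-energy climb comes next. In the calculation, on the geometries optimised at B3LYP-D3(BJ)/def2-SVP, the saddle point's and those of the minima on both sides, the barrier in free energy (harmonic, 1 atm) above the separated molecules in the gas phase comes to 18.8 kcal/mol at B3LYP-D3(BJ)/def2-SVP, 25.6 kcal/mol at B3LYP/6-31G(d), 22.3 kcal/mol at M06-2X/def2-TZVP, 23.2 kcal/mol at ωB97X-D/def2-TZVP and 22.0 kcal/mol at ωB97M-V/def2-TZVP. The blind forecast of 22.0 kcal/mol for the barrier in free energy (harmonic, 1 atm) above the separated molecules at ωB97M-V/def2-TZVP//B3LYP-D3(BJ)/def2-SVP in the gas phase was exactly right, which counts as a hit.

Now to the saddle point itself and the two new bonds. Along the path the bonds change in one stage. The optimised structure has a C8-C3 distance of 2.46 Å at the transition state. The forecast of 2.25 Å for C8-C3 was 0.21 Å too short. The other forming bond shows a C5-C7 distance of 2.48 Å. The forecast of 2.75 Å for C5-C7 was 0.27 Å too long. C5-C7 at the transition state, 2.48 Å, and C8-C3, 2.46 Å, are about the same. In the finished ring, the calculation puts the same two bonds at a C5-C7 distance of 1.49 Å at the product end of the path and a C8-C3 distance of 1.51 Å.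

Bond orders give a second view of the same saddle point. Bond orders are Wiberg bond orders in the IAO basis and charges are IAO charges, at B3LYP-D3(BJ)/def2-SVP. The bond order of C8-C3 at the transition state, 0.22, is larger than that of C5-C7, 0.16. Of the bonds already present in the partners, the structure has a C7-C3 bond order of 2.52 at the transition state and a C8-N6 bond order of 1.41. How far have the new bonds come? C8-C3 stands at 22% of its change in bond order, and C5-C7 stands at 15% of its change in bond order. On average the two forming bonds stand at 18% of their change in bond order. As for the position of the transition state, the blind forecast that the transition state would be early holds: this is an early transition state.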